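The lactone ring stays the same on both sides of the step, together with its acetoxy group, its benzyl group and its ring methyl group, and the aromatic ring on the metal and the sulfonyl group on nitrogen also stay in place: `CC(=O)O[C@@H]1OC(=O)[C@@](Cc2ccccc2)([C:4](C)=[O:2])[C@@H]1C.[RuH:5]<-1<-2<-3<-4<-5<-6([N](S(=O)(=O)c7ccc(C)cc7)CC[NH2:3]6)<-[c]6(C)[cH]1[cH]5[c]4([cH]3[cH]62)C(C)C>>CC(=O)O[C@@H]1OC(=O)[C@@](Cc2ccccc2)([C@@H:4](C)[OH:2])[C@@H]1C.[Ru:5]<-1<-2<-3<-4<-56([NH:3]CC[N]6S(=O)(=O)c6ccc(cc6)C)<-[cH]6[c]5(C)[cH]4[cH]1[c]2(C(C)C)[cH]36`. The step is the reduction of a carbonyl group by a ruthenium hydride and the amine bound beside it. The carbonyl group in question belongs to the acetyl group on the lactone carbon that also bears the benzyl group; C4 is its carbon and O2 its oxygen, while the lactone and acetoxy carbonyl groups carry no labels. The source of both geometries and energies is OrbMol v2, a neural network potential. In the starting complex Ru5 bears cymene and a tosylated ethylenediamine. The metal also bears the hydride H5, and N3, the nitrogen without the sulfonyl group, bears H3 and another hydrogen. The sulfonylated nitrogen stays bonded to Ru5 on both sides. As the drawing has it, C4-H5 and O2-H3 form, and Ru5-H5 and N3-H3 break. The organic partner thus drawn ends as a secondary alcohol at C4, and N3 stays on the metal with its other hydrogen. At the start and at the end the two drawn molecules lie together as one complex. The drawing leaves several matters open. Do H5 and H3 travel together, or does one run ahead? How far has each hydrogen gone at the transition state? Does N3 stay on the metal as H3 leaves? How straight is the path of each hydrogen between its partners? What does the passage cost, and does the step end above or below its start? No bond lengths are given for the start and the end, as too few were checked. C4-H5 is 1.26 Å in the transition structure, while Ru5-H5 is 2.01 Å at the transition state. O2-H3 is 1.44 Å at the saddle, and N3-H3 is 1.11 Å at the saddle. The hydride still bridges metal and carbon at the transition state, nearer to carbon, while the proton is on the move. At the transition state O2-C4 measures 1.31 Å, and Ru5-N3 is 2.10 Å at the saddle. The angle Ru5-H5-C4 measures 143° at the saddle point, and at the transition state the angle N3-H3-O2 comes to 165°. A stop on the way, at an ion pair in which only the hydride has moved, is not ruled out by this method, and it would mean a second saddle point. OrbMol v2 was fitted to ωB97M-V/def2-TZVPD; a small network trained at that level on like steps corrected the electronic energies. Zero-point energy is left out of the electronic energies, while a hydrogen moves in this step. Counting starts at the first minimum, with gas-phase electronic energy. The step takes a climb of 18.5 kcal/mol to the saddle point. Just one starting conformer and arrangement of the partners was followed. The end lies 4.8 kcal/mol above the start, leaving 13.7 kcal/mol for the reverse step.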